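Take the reaction as drawn, and look at what sits on the reacting atoms: `C/[N+:1]([O-:9])=[CH:8]/c1ccc(F)cc1.FC(F)(F)[C:2]#[C:5]C(F)(F)F>>C[N:1]1[O:9][C:5](C(F)(F)F)=[C:2](C(F)(F)F)[C@@H:8]1c1ccc(F)cc1`. In the left-hand molecule, N1 carries a methyl group and a formal positive charge. O9 is bonded to N1 and carries a formal negative charge. C8, joined to N1 by a double bond, bears one hydrogen and a fluorophenyl ring, with the fluorine para to C8. In the alkyne, C2 and C5 are joined by a triple bond, and each bears a trifluoromethyl group, so the two ends of the alkyne carry the same group.

The molecule on the right contains a five-membered ring. Its members, in order around the ring, are N1, O9, C5, C2 and C8: three atoms come from the left-hand molecule and two from the alkyne. C8-C2 forms, and O9-C5 forms. In the drawing, C8-N1 drops to a single bond and C2-C5 goes from triple to double, while both formal charges are gone on the right. C8 keeps its hydrogen and its ring and is a stereocentre in the drawn structure.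

As drawn, from left to right, this step is a 1,3-dipolar cycloaddition of a nitrone to an alkyne.

Energies come in next, and for them here the level is B3LYP-D3(BJ)/def2-SVP in the gas phase, energies are told in electronic energy and a barrier is measured from the complex of the two partners, save where something else is named. For the bonds, the bond orders are of Wiberg's kind, in the IAO basis.

Where does the transition state lie? The transition state is reached at 49% of the stretch of the path in which the bonds change. Look at C8-C2 and O9-C5 there: the point at 49% of the stretch of the path in which the bonds change has an electronic energy at B3LYP-D3(BJ)/def2-SVP in the gas phase of 11.0 kcal/mol above the complex of the two partners, with 2.29 Å for C8-C2 (bond order 0.28), 1.96 Å for O9-C5 (0.38).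

How high is the barrier? The calculation finds a barrier of 11.0 kcal/mol above the complex of the two partners, in electronic energy at B3LYP-D3(BJ)/def2-SVP in the gas phase. Beside it stands a barrier of 11.8 kcal/mol above the complex of the two partners, in electronic energy at ωB97M-V/def2-TZVP//B3LYP-D3(BJ)/def2-SVP in the gas phase.

How far have the bond changes come at this saddle point? Judged by how far the bond changes have come at the transition state, 31% on average (under 40% early, over 60% late), the transition state is early; the per cent of the stretch says where it lies on the way, which is another measure. As for the profile, the path has a single stage.

The atoms to look at next are again C8 and C2, and O9 and C5, now on the product side of the saddle point. For these two pairs, the point at 76% of the stretch of the path in which the bonds change has an electronic energy at B3LYP-D3(BJ)/def2-SVP in the gas phase of 2.1 kcal/mol below the complex of the two partners, with 1.93 Å for C8-C2 (bond order 0.67), 1.61 Å for O9-C5 (0.80).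

The path goes on beyond the point at 76% of that stretch: the energy there is still 38.5 kcal/mol above the minimum at the product end of the path. The step has a reaction energy of -40.6 kcal/mol between the minima at the two ends of the path, in electronic energy at B3LYP-D3(BJ)/def2-SVP in the gas phase.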